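The reactant `C/[C:9](O)=[C:2](\N)[CH:3]=O` is a chain of three reacting carbons. C9 bears a methyl group and a hydroxyl group and is drawn with a double bond to C2. C2 bears an amino group and is joined by a single bond to C3. C3 is the carbon of an aldehyde group and carries the hydrogen H3 beside its doubly bonded oxygen. In the product `C[CH:9](O)[C:2](N)=[C:3]=O` the former H3 stands on C9, and C3 is drawn with two double bonds, one to C2 and one to oxygen. The bookkeeping is short. C3-H3 breaks. C9-H3 forms. C9-C2 drops to a single bond. C2-C3 rises to a double bond. At the transition state the reacting atoms C9, C2, C3 and H3 form a ring of four atoms.

What would one expect from these structures alone? The forecaster reasoned that no other bond is made or broken and that no second site could hold an intermediate, so the path should run in one stage. It pictured a single hydrogen bridging the two carbons, so the two bonds to hydrogen should change together. The forecaster judged that the passage through the small ring is unfavourable for the hydrogen, so the barrier should be very high. It thought that the amino and hydroxyl groups might take something off the barrier. The forecaster expected the product to lie well above the reactant, so the transition state should be late.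

The path is now followed from the reactant end. Two conventions come beforehand. For the energies, barriers are counted from the minimum at the reactant end of the path; unless something else is named they are given in electronic energy, in the gas phase, at B3LYP-D3(BJ)/def2-SVP. For the bonds, by bond order is meant the Wiberg bond order in the IAO basis, by charge the IAO charge. The thing to look at on the way up is where H3 stands between its old partner C3 and its new partner C9. In the calculation, 22% into the stretch of the path in which the bonds change, the electronic energy at B3LYP-D3(BJ)/def2-SVP in the gas phase stands at 58.0 kcal/mol above the minimum at the reactant end of the path; C9-H3 is 1.86 Å long (bond order 0.12), C3-H3 is 1.20 Å long (0.74).

Where on this stretch is the top? The computed path answers that the transition state lies at 43% of the stretch of the path in which the bonds change. The climb comes out as a 61.7 kcal/mol barrier in electronic energy above the minimum at the reactant end of the path at B3LYP-D3(BJ)/def2-SVP in the gas phase. On the same geometries, the second method yields a 62.9 kcal/mol barrier in electronic energy above the minimum at the reactant end of the path at ωB97M-V/def2-TZVP//B3LYP-D3(BJ)/def2-SVP in the gas phase. As for the height, the blind forecast of 58.0 kcal/mol for the barrier in electronic energy above the minimum at the reactant end of the path at B3LYP-D3(BJ)/def2-SVP in the gas phase lies 3.7 kcal/mol under the calculated value. On the place of the saddle point, the blind forecast that the transition state would be late does not hold: judged by how far the bond changes have come, the transition state is early.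

Beyond the top, the same two distances to H3 are the ones to watch, now on the product side. There, 74% into the stretch of the path in which the bonds change, the electronic energy at B3LYP-D3(BJ)/def2-SVP in the gas phase stands at 47.3 kcal/mol above the minimum at the reactant end of the path; C9-H3 is 1.24 Å long (bond order 0.75), C3-H3 is 1.70 Å long (0.13).

Which of the two bonds to hydrogen reaches its midpoint where? The bond orders along the path show that C3-H3 is half changed at 48% of the stretch of the path in which the bonds change, and C9-H3 is half changed at 53% of that stretch. The blind forecast that the two bonds would change together along the path holds: along the path C3-H3 and C9-H3 change together. Regarding the profile as a whole, the forecast that the path would run in one stage holds: the path has a single stage.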